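The forecaster had the structures in hand, together with the bonds that change, the level, the medium and what was asked; it had no number of the calculation, neither an energy nor a length. The step under discussion is drawn as `CN(C)C(=O)c1ccc(-[n:7]2[n:4][n:2][c:1](C)[n:6]2)cc1>>CN(C)C(=O)c1ccc([N-:7][N+:6]#[C:1]C)cc1.[N:2]#[N:4]`. As drawn, from left to right, this step is a loss of dinitrogen from a 2,5-disubstituted tetrazole to a nitrile imine.

On the left stands a five-membered ring of C1 and four nitrogen atoms: N7, N4, N2 and N6. N7 carries a benzene ring whose para position bears the dimethylamide group, and C1 carries a methyl group. The bonds C1-N2 and N7-N4 break, and N2 and N4 leave as dinitrogen. N7, N6 and C1 stay joined as an open chain, with the aryl ring at one end and the methyl group at the other. That much can be read off the drawing. How much energy the change takes, how far each bond stretches at the saddle point and what that saddle point looks like cannot.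

The forecaster reasoned that opening the ring would cost a great deal of energy, and that forming the dipole would add to that cost. The methyl group on C1 should give the developing carbon centre some stabilisation. The aryl ring on N7 should share the negative charge of the dipole, and the para dimethylamide group should help it do so. These effects were thought to lower the barrier only somewhat. The forecaster judged that the cost of opening the ring would remain the main term in the barrier.

For the saddle point, the forecaster reasoned that products much less stable than the reactant would pull the structure toward them. It expected both breaking bonds to be stretched well beyond their lengths in the ring. The forecaster thought C1-N2 stronger, with partial double-bond character, and expected it to stay somewhat shorter at the transition state. It reasoned that N7-N4 would act as a weak single bond and would lengthen readily. The forecaster concluded that the transition state would be late.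

What follows is electronic energy at B3LYP-D3(BJ)/def2-TZVP on geometries from B3LYP-D3(BJ)/def2-SVP in the gas phase wherever nothing else is named, with each barrier counted from the reactant at its lowest located minimum. The climb from the reactant to the saddle point is the first thing to settle. The calculation gives a barrier in electronic energy above the reactant at its lowest located minimum at B3LYP-D3(BJ)/def2-TZVP//B3LYP-D3(BJ)/def2-SVP in the gas phase that comes to 35.2 kcal/mol. The blind forecast of 40.0 kcal/mol for the barrier in electronic energy above the reactant at its lowest located minimum at B3LYP-D3(BJ)/def2-TZVP//B3LYP-D3(BJ)/def2-SVP in the gas phase lies 4.8 kcal/mol over the calculated value. The step as a whole carries a reaction energy of 14.4 kcal/mol in electronic energy between the separate, relaxed molecules of the two sides at B3LYP-D3(BJ)/def2-TZVP//B3LYP-D3(BJ)/def2-SVP in the gas phase.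

The geometry of the saddle point comes next, one breaking bond at a time. The bond between the methyl-bearing carbon and its ring nitrogen runs from C1-N2 at 1.36 Å at the reactant end of the path to C1-N2 at 1.78 Å at the transition state. The forecast of 1.90 Å for C1-N2 is 0.12 Å longer than the calculated value and counts as a hit. Across the nitrogen-nitrogen bond that breaks, the computed structures have N7-N4 at 1.33 Å at the reactant end of the path and then N7-N4 at 2.19 Å at the transition state. The forecast of 2.00 Å for N7-N4 is 0.19 Å shorter than the calculated value.

The next question concerns the electrons at the saddle point. The bond orders are of Wiberg's kind, in the IAO basis and the charges are IAO charges, at B3LYP-D3(BJ)/def2-SVP. The bond order of C1-N2 at the transition state, 0.54, is larger than that of N7-N4, 0.30. Among the bonds that remain, the saddle point carries a bond order of 2.52 for N4-N2 at the transition state and a bond order of 1.91 for C1-N6. For the departing pair, the charges go from a charge of -0.10 e on N4 at the reactant end of the path to a charge of -0.03 e on N4 at the transition state. The partner atom has a charge of -0.21 e on N2 at the reactant end of the path and then a charge of -0.05 e on N2 at the transition state.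

How far have the breaking bonds come at the saddle point? C1-N2 stands at 60% of its change in bond order, and N7-N4 stands at 76% of its change in bond order. On average the two breaking bonds stand at 68% of their change in bond order, with a synchronicity of 0.88 at the transition state. Along the path C1-N2 lags behind N7-N4, and along the path the bonds change in one stage. The blind forecast that the transition state would be late holds: the saddle point is late.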